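`C=C/[CH:7]=[CH:8]\[CH:6]=[CH:3]/[CH2:5]CO>>C=C[CH2:7]/[CH:8]=[CH:6]\[CH:3]=[CH:5]\CO`

`C=C/[CH:7]=[CH:8]\[CH:6]=[CH:3]/[CH2:5]C1CCC1>>C=C[CH2:7]/[CH:8]=[CH:6]\[CH:3]=[CH:5]\C1CCC1`

The two reactions drawn here belong to one class: read from left to right, each is a [1,5]-sigmatropic hydrogen shift.

The one change between the two structures is the group on C5: a hydroxymethyl group in the hydroxymethyl member, a cyclobutyl group in the cyclobutyl member. The hydroxymethyl group is one carbon carrying a hydroxyl. The cyclobutyl group is a ring of four carbons, joined to the chain through one ring carbon. The rest of the two reactants is drawn alike: an open carbon chain with three conjugated double bonds, starting from a vinyl end, with C8-C7 and C3-C6 as the two inner double bonds. C5 is the saturated carbon next to C3, and it carries H5, a second hydrogen and the group. In both members the H5-C5 bond breaks and the H5-C7 bond forms, with C3, C6 and C8 lying between the two carbons. C5-C3 rises to a double bond and C6-C8 rises to a double bond. C3-C6 drops to a single bond and C8-C7 drops to a single bond. The changed group stands directly on C5, an atom that loses a bond, and it stays attached there. Each product has a conjugated diene running from C8 to C5, and C7 is now a saturated carbon joining that diene to the untouched vinyl end.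

No structure is optimised anew in the solvent model: the geometries are the gas-phase ones; a barrier means, for both members, the height above the reactant at its lowest located minimum; the barriers are given in electronic energy, all of them at B3LYP-D3(BJ)/def2-SVP; a gap is called only where it is larger than 1.0 kcal/mol.

In the gas phase, the hydroxymethyl member has a barrier of 43.0 kcal/mol and the cyclobutyl member one of 39.7 kcal/mol; the gap is 3.3 kcal/mol, and the lower barrier is the cyclobutyl member's.

In a conductor-like polarizable continuum model of toluene the barrier is 42.7 kcal/mol for the hydroxymethyl member and 40.2 kcal/mol for the cyclobutyl member; the cyclobutyl member's is the lower by 2.5 kcal/mol.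

From the gas phase to the conductor-like model of toluene the hydroxymethyl member's barrier moves by -0.3 kcal/mol and the cyclobutyl member's by +0.5 kcal/mol; taken as the cyclobutyl member's barrier less the hydroxymethyl member's, the gap is -3.3 kcal/mol in the gas phase and -2.5 kcal/mol in the conductor-like model of toluene, a move of 0.8 kcal/mol.

Over 243 counted pairs, made of 139 reactions of this class, the median size of a barrier's move is 0.3 kcal/mol, that of a gap's move 0.1 kcal/mol; 0.2 kcal/mol or less is the move of eight gaps in ten; of the 113 pairs whose gap is called in the gas phase, the order in the conductor-like model of toluene is the same in 109, the reverse in none and too close to call in 4; the class's count takes in this pair too.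

For a further pair of this class, what the gap is in the gas phase serves as the estimate in the conductor-like model of toluene, and eight of ten stay within 0.2 kcal/mol of that; the barriers themselves move at least twice as far: 0.3 kcal/mol in the median against 0.1 kcal/mol; the 0.2 kcal/mol comes from the spread of the gaps' moves and says nothing of the error of the continuum model.

Worked on this pair: a move of 0.8 kcal/mol, beyond the allowance of 0.2 kcal/mol; the pair's order holds: the cyclobutyl member has the lower barrier in the gas phase and in the conductor-like model of toluene.

How often such an estimate holds was counted on some computed cases of the class; for further cases it may hold less often.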